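Take the structures alone and ask what they can tell: `c1cc(ccc1-c1c[cH:6][c:1](c(c(c1O)O)=O)[O:8][C:2](C)(C)[CH:9]=[CH2:7])C#N>>[O:8]=[C:1]1[C@@H:6]([CH2:7][CH:9]=[C:2](C)C)C=C(C(O)=C(C1=O)O)c1ccc(cc1)C#N`.

The forecaster thought of one concerted shift along the six-atom chain C6, C1, O8, C2, C9, C7. It reasoned that C7 would attack C6 as C2-O8 broke. What would set the height of the barrier? The forecaster argued that C2 should hold developing positive charge very well because it bears two methyl groups and a vinyl group. It inferred that the C2-O8 bond would be weak. The forecaster reasoned that the ring should be a good leaving fragment that can hold negative charge. Both features should lower the barrier compared with a simple aryl allyl ether. The forecaster pictured an early polarised transition state resembling an allyl cation paired with a ring anion. The product would be a less stabilised diketone and the ring would give up its delocalisation. The forecaster judged that loss to be less costly than in benzene. It concluded that these points should fix an estimate for the barrier. The forecaster expected a well stretched C2-O8 bond and a long C7-C6 bond, with breaking ahead of forming.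

What can be read off for certain? The reactant has a seven-membered ring with a ring ketone, two hydroxyl groups and a phenyl ring bearing a cyano group. Its ether oxygen O8 joins ring carbon C1 to C2, which bears two methyl groups and a vinyl group made of C9 and C7. Between the two drawings C7-C6 forms and C2-O8 breaks. O8-C1 becomes a double bond, C9-C2 turns into a double bond and C7-C9 becomes a single bond.

The reaction is the Claisen rearrangement of an allyl aryl ether.

Where do the figures come from?

Both geometries and energies stem from OrbMol v2 (a neural network potential). Numbers mean gas-phase electronic energy, counted from the minimum on the reactant side.

How high is the step? The calculation shows a barrier that comes to 29.2 kcal/mol. The blind forecast of 24.0 kcal/mol for the barrier came out 5.2 kcal/mol too low. What separates the two sides in energy? This step has a -2.4 kcal/mol reaction energy between the two end minima. The barrier rests on one starting conformer.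

Now the saddle point itself. GFN2-xTB supplied the bond orders, of Wiberg's kind. How far have the ring and chain bonds changed there? The transition state has a C1-C6 bond order of 1.24 at the saddle point and an O8-C1 bond order of 1.52. Within the three-carbon unit the computed structure has a C9-C2 bond order of 1.38 and a C7-C9 bond order of 1.53.

What of the bond that breaks? The reactant has C2-O8 at 1.46 Å at the path's reactant end. The saddle point shows a C2-O8 bond order of 0.24 in the transition state and a C2-O8 distance of 2.15 Å at the saddle. The guess of 2.25 Å for C2-O8 proved 0.10 Å too long.

And the bond that forms? The product has a C7-C6 separation of 1.55 Å at the path's end. The saddle point shows a C7-C6 bond order of 0.29 in the transition state and a C7-C6 distance of 2.27 Å in the transition structure. The guess of 2.45 Å for C7-C6 lay 0.18 Å too long. The potential was fitted to ωB97M-V/def2-TZVPD. To agree with DFT on similar steps, the energy of the saddle point was lowered by three tenths of a kcal/mol.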